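`CC(C)(C)[C:7]1=[CH:1][C@H:6](C)[C:5](=O)[O:4][CH2:3]1`

A tert-butyl group sits on C7 and a methyl group on C6 of `CC(C)(C)[C:7]1=[CH:1][C@H:6](C)[C:5](=O)[O:4][CH2:3]1`, and the ring carries no other carbon group. Go round that six-membered ring and you meet C1, which holds one hydrogen and is doubly bonded to C7; then C7 with its tert-butyl group; then C3, a plain methylene with two hydrogens; then the ring oxygen O4; then C5, the carbonyl carbon of the ester group; then C6, which holds the methyl group and one hydrogen and is joined to C1. C6 is the one stereocentre in the molecule. So the tert-butyl group stands on a carbon of the ring double bond, and the methyl group stands on the carbon between that double bond and the carbonyl.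

The whole change as drawn is `CC(C)(C)[C:7]1=[CH:1][C@H:6](C)[C:5](=O)[O:4][CH2:3]1>>CC(C)(C)[C:7](/[CH:1]=[CH:6]\C)=[CH2:3].O=[C:5]=[O:4]`. As drawn, from left to right, this step is a retro-hetero-Diels-Alder loss of carbon dioxide from a 3,6-dihydro-2-pyranone to a diene.

Two bonds of the ring break. C6-C5 breaks, and C3-O4 breaks. Cutting those two bonds opens the ring into two fragments: C5 with its carbonyl oxygen and O4 departs as carbon dioxide, `O=[C:5]=[O:4]`, and the four ring carbons C3, C7, C1 and C6 stay in one chain as the diene `[CH2:3]=[C:7](/[CH:1]=[CH:6]\C)C(C)(C)C`. The other bonds among these atoms change their order in the same step. C6-C1 rises to a double bond. C7-C3 rises to a double bond. C1-C7 drops to a single bond. O4-C5 rises to a double bond, which gives carbon dioxide its second carbon-oxygen double bond.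

In the diene the tert-butyl group still sits on C7, and C3 is now a methylene end. The methyl group still sits on C6, and the drawn diene has no stereocentre. The double bond between C6 and C1 is drawn cis, with the methyl group and C7 on the same side. No hydrogen changes place: C6 and C1 hold one each on both sides of the arrow, C3 holds two, and C7 holds none. Neither substituent leaves with carbon dioxide; the tert-butyl group and the methyl group both end up on the diene.

At B3LYP-D3(BJ)/def2-SVP in the gas phase: electronic energies, counted from the minimum at the reactant end of the path; a bond's progress is the share made of its change in Wiberg bond order between the path's two ends. This step's barrier is 45.8 kcal/mol and its reaction energy -0.5 kcal/mol. The saddle point in numbers: C6-C5 1.78 Å (bond order 0.60) and C3-O4 2.18 Å (bond order 0.28). There the two breaking bonds have come 53% of their way on the mean; in its class, 409 steps computed alike, the median is 53% and eight of ten lie between 50% and 56%: this step lies inside that span. Of these steps the half with a reaction energy of -0.4 kcal/mol or under has its saddle points at a median of 53%, the other half at 54%: within a point of each other: in this class the two halves do not part; this step is of the half with the lower reaction energies. Beside two other classes computed alike, from the most downhill on, each with its median reaction energy and the median of how far the bonds have come at its saddle points: 410 steps of the kind a 1,3-dipolar cycloaddition of a nitrile sulfide to an alkene: -33.6 kcal/mol, 27%; 342 steps of the kind a [2+2] cycloaddition of a ketene with a carbonyl compound to a beta-lactone: -30.7 kcal/mol, 34%; this step's own class, 409 steps: -0.4 kcal/mol, 53%. Over the steps of this step's class the bond in C6-C5's place is the further along at the saddle point in 0 of every 100, the one in C3-O4's place in 100; in 0 the two are level or no call can be made; in this step C3-O4 is the further along. A next step of this step's class has 3 points to allow for around the class's median: eight of ten or more of its steps keep within that. At the more reliable ωB97M-V/def2-TZVP the median reaction energy for the 1,3-dipolar cycloaddition of a nitrile sulfide to an alkene would be about -44 kcal/mol in place of -33.6 kcal/mol.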